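`C1CCC([CH2:6]/[CH:5]=[CH:10]\[CH:11]=[CH:8]/[CH:4]=[CH2:3])C1>>C1CCC(/[CH:6]=[CH:5]/[CH:10]=[CH:11]\[CH:8]=[CH:4]/[CH3:3])C1`

`Fc1ccc([CH2:6]/[CH:5]=[CH:10]\[CH:11]=[CH:8]/[CH:4]=[CH2:3])cc1>>Fc1ccc(/[CH:6]=[CH:5]/[CH:10]=[CH:11]\[CH:8]=[CH:4]/[CH3:3])cc1`

Read from left to right, both reactions drawn here are of one class: each is a [1,7]-sigmatropic hydrogen shift.

Both the cyclopentyl member and the 4-fluorophenyl member start from the same open chain of seven carbons, running C6, C5, C10, C11, C8, C4, C3, with double bonds at C5-C10, C11-C8 and C4-C3. C3 is a methylene end, and C6, at the opposite end of the chain, is a saturated carbon carrying two hydrogens, one of them H6. The bond work is the same in both reactions: H6-C6 breaks and H6-C3 forms, so H6 passes from one end of the chain to the other. C5-C10, C11-C8 and C4-C3 each drops to a single bond, while C6-C5, C10-C11 and C8-C4 each rises to a double bond. The one thing changed between the two reactions is the group on C6, which sits directly on an atom of the breaking bond. In the cyclopentyl member that group is a saturated ring of five carbons, joined through one ring carbon. In the 4-fluorophenyl member it is a benzene ring with a fluorine on the ring carbon opposite the point of attachment. Each product is again a chain with three double bonds: C3 is now a methyl end, and C6 is a double-bond carbon holding its group and one hydrogen.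

The numbers compared are barriers at B3LYP-D3(BJ)/def2-SVP in the gas phase; both kinds of energy rest on the geometries computed at B3LYP-D3(BJ)/def2-SVP, and the harmonic frequencies are computed there too; which barrier is the lower is said only for gaps over 1.0 kcal/mol; a barrier means, for both members, the height above the reactant at its lowest located minimum; to get the zero-point-corrected energy, the harmonic vibrations' zero-point energy is added to the electronic energy.

The cyclopentyl member comes to a barrier of 20.6 kcal/mol in electronic energy, the 4-fluorophenyl member to one of 18.2 kcal/mol; the gap is 2.4 kcal/mol, and the lower barrier is the 4-fluorophenyl member's.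

In the zero-point-corrected energy the calculation gives 17.9 kcal/mol for the cyclopentyl member and 15.6 kcal/mol for the 4-fluorophenyl member; the 4-fluorophenyl member's is the lower by 2.3 kcal/mol.

The barriers move by -2.7 kcal/mol for the cyclopentyl member and by -2.6 kcal/mol for the 4-fluorophenyl member between electronic energy and the zero-point-corrected energy; the gap between the two, counted as the 4-fluorophenyl member's barrier less the cyclopentyl member's, changes from -2.4 kcal/mol to -2.3 kcal/mol, by 0.1 kcal/mol.

Across 164 counted pairs of 66 reactions in this class, 2.6 kcal/mol is the median size of a barrier's move and 0.1 kcal/mol that of a gap's; eight of ten gaps move by 0.2 kcal/mol or less; 102 of the pairs have a gap that is called in electronic energy: in the zero-point-corrected energy the order is kept in 97 of these, turned round in none and too close to call in 5; the count takes in this pair too.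

If a further pair of this class is in question, what the gap is in electronic energy serves as the estimate in the zero-point-corrected energy, and eight of ten stay within 0.2 kcal/mol of that; a barrier by itself moves by 2.6 kcal/mol in the median, at least twice as far as a gap (0.1 kcal/mol); how true the harmonic treatment is lies outside these numbers.

This pair's gap moves by 0.1 kcal/mol, within the allowance of 0.2 kcal/mol; and the order stands: the lower barrier is the 4-fluorophenyl member's in electronic energy and in the zero-point-corrected energy.

How often such an estimate holds was counted on some computed cases of the class; for further cases it may hold less often.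

B3LYP-D3(BJ)/def2-SVP puts the electronic barriers too low: on the same geometries ωB97M-V/def2-TZVP gives 26.8 kcal/mol for the cyclopentyl member and 25.2 kcal/mol for the 4-fluorophenyl member.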